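The bonds to be made and broken, by their atom labels, can be read from this drawing: `C[Si](C)(C)C/[C:4](=[N:1]\C)[C:6](C)=[N+:9]=[N-:7]>>C[Si](C)(C)C[c:4]1[n:1](C)[n:7][n:9][c:6]1C`. As drawn, from left to right, this step is a ring closure of an alpha-diazoimine to a 1,2,3-triazole. One new bond appears on the product side, N1-N7, and no pair of bonded atoms comes apart. On the left stands a single open-chain molecule. Its imine part is N1-C4, drawn as a double bond, with a methyl group on N1. C4 also carries a methylene carbon, and that carbon bears the trimethylsilyl group. C6, bonded to C4, carries a methyl group and the diazo unit. In that unit N9 is the inner nitrogen, with a formal positive charge, and N7 the terminal nitrogen, with a formal negative charge. On the right stands a single neutral molecule, a five-membered ring of two carbons and three nitrogens, with no formal charges. N1-N7 is the bond that closes this ring, joining the imine nitrogen to the terminal diazo nitrogen. In the ring drawn with localised bonds, N1-C4 drops to a single bond. C4-C6 rises to a double bond, and C6-N9 drops to a single bond.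

The geometries, the harmonic frequencies and the energies all come from one level, B3LYP-D3(BJ)/def2-SVP in the gas phase; the class is one in which one molecule becomes another; a reaction energy here is the product side's energy less the reactant side's, taken between the reactant and the product, each at its lowest located minimum; 298.15 K, every species an ideal gas at 1 atm. A correction of +2.5 kcal/mol leads from this step's reaction energy of -24.6 kcal/mol in electronic energy to -22.1 kcal/mol in free energy. By itself the entropy term is +1.3 kcal/mol: no molecule is gained or lost, so little free motion is traded for vibration or back; zero-point energy and thermal enthalpy make up the other +1.2 kcal/mol of the correction. Over all 14,077 computed steps in which one molecule becomes another, whatever their class, none larger than 26 non-hydrogen atoms, the corrections have their median at 0.0 kcal/mol; -1.7 kcal/mol to +2.8 kcal/mol holds four in five; for any such step of a class not counted here the electronic reaction energy stands as the estimate; margin 2.8 kcal/mol. Within the class, over 92 counted steps, the correction has its median at +3.1 kcal/mol; +2.3 kcal/mol to +3.7 kcal/mol holds four of five; this step lies inside that range. To estimate the reaction energy in free energy of a further step of this class, add 3.1 kcal/mol to its electronic reaction energy and allow 0.8 kcal/mol (how far that range reaches from its median); it is the correction's spread that the margin measures: how accurate the reaction energy is at this level is another matter. Here the rule by the count of molecules leaves -24.6 kcal/mol as it stands, and the calculation gives -22.1 kcal/mol: a gap of 2.5 kcal/mol, inside that rule's margin of 2.8 kcal/mol. With the class's median instead, -24.6 kcal/mol plus 3.1 kcal/mol makes -21.5 kcal/mol, 0.6 kcal/mol away from the computed -22.1 kcal/mol, inside the class's margin of 0.8 kcal/mol; of the two the class's rule lands nearer.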